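Which bonds change in `O=[C:5]=[CH:1]Br.O=[C:7]=[CH:4]C(F)(F)F>>O=[C:5]1[C@@H:1](Br)[C:7](=O)[C@H:4]1C(F)(F)F`, and what stands at the reacting atoms? In the left-hand molecule, bromine and one hydrogen sit on C1, and C1 is doubly bonded to C5, which carries an oxygen. In the right-hand molecule, a trifluoromethyl group and one hydrogen sit on C4, and C4 is doubly bonded to C7, which carries the other oxygen.

The step drawn here, read from left to right, is a [2+2] cycloaddition of two ketenes to a cyclobutane-1,3-dione.

Each reactant has a chain of two carbons and one oxygen joined by two double bonds. The product is a single molecule, a ring of four carbons in the order C5, C1, C7, C4, with a carbonyl oxygen on C5 and another on C7. Two new bonds link the partners. C1-C7 joins the bromine-bearing carbon to the carbonyl carbon of the other partner, and C5-C4 joins the carbonyl carbon of the bromine partner to the carbon bearing the trifluoromethyl group. No bond breaks as drawn: C1-C5 drops to a single bond, and C4-C7 drops to a single bond. In the product, C1 has bromine, hydrogen, C5 and C7 as neighbours, and C4 has the trifluoromethyl carbon, hydrogen, C5 and C7. Both C1 and C4 are drawn with a defined configuration.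

A reaction energy is the difference between the separate, relaxed molecules of the two sides; both levels are run on one set of geometries, from B3LYP-D3(BJ)/def2-SVP; all energies are electronic energies in the gas phase.

This step's reaction energy reads -22.0 kcal/mol at B3LYP/def2-SVP and -27.7 kcal/mol at B3LYP-D3(BJ)/def2-SVP; the shift is -5.7 kcal/mol.

In this class, with 52 steps counted, the shift has its median at -7.3 kcal/mol; -7.9 kcal/mol to -5.2 kcal/mol holds eight of ten; this step, not one of those counted, lies inside that span.

As to a further step of the class, the reaction energy at B3LYP-D3(BJ)/def2-SVP is estimated as the one at B3LYP/def2-SVP less 7.3 kcal/mol, usually to within 2.1 kcal/mol, as far as that span reaches from the median; it is the shift's spread that the margin measures: how near either level comes to the true value is another matter.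

For this step the rule yields -22.0 kcal/mol less 7.3 kcal/mol, that is -29.3 kcal/mol; the value computed at B3LYP-D3(BJ)/def2-SVP is -27.7 kcal/mol, a gap of 1.6 kcal/mol, inside the margin.

How often such an estimate holds was counted on some computed cases of the class; for further cases it may hold less often.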